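In `C/[C:1](N)=[C:4](O)\[CH:9]=[CH:8]/N>>C[C:1]1(N)[C:4](O)=[CH:9][CH:8]1N`, what happens to the bonds C1-C8, C4-C1, C4-C9 and C9-C8, and how high is the barrier of this step?

The class of this step gathers steps that start from one molecule, drawn from a public data set and recomputed alike, in each of which, as here, a carbon-carbon bond forms, a carbon-carbon single bond becomes a double bond and two carbon-carbon double bonds become single bonds. In the steps of one class the same bonds change and the same ones share an atom; the members have at most 10 non-hydrogen atoms.

C1-C8 is the one bond that forms, and it joins the two ends of the four-carbon chain C1, C4, C9, C8. The three bonds along that chain change their order: C4-C1 drops to a single bond, C9-C8 drops to a single bond, and C4-C9 rises to a double bond. The reactant is an open-chain diene, its double bonds C4-C1 and C9-C8 linked through the single bond C4-C9. C1 carries a methyl group and an amino group, C4 a hydroxyl group, C9 a hydrogen, and C8 a hydrogen and an amino group. The product is a cyclobutene: C1-C8 closes a four-membered ring, and the one double bond of that ring lies between C4 and C9. C1 and C8 now have four single bonds each, and the hydroxyl group on C4 now stands on the ring double bond.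

Both barriers are electronic energies in the gas phase, counted from the minimum at the reactant end of the path, on geometries from B3LYP-D3(BJ)/def2-SVP. The barrier of this step: 45.2 kcal/mol at B3LYP/def2-SVP; 44.3 kcal/mol at B3LYP-D3(BJ)/def2-SVP; the move, -0.9 kcal/mol. In its class, 388 steps computed alike, the same change comes to -0.5 kcal/mol in the median and to between -1.2 kcal/mol and +0.1 kcal/mol in eight of ten: this step lies inside that span. A small median move, -0.5 kcal/mol: the allowance is what to mind; for a next step computed alike expect the barrier at B3LYP-D3(BJ)/def2-SVP within 0.7 kcal/mol of its barrier at B3LYP/def2-SVP plus the class's median: of the steps counted, eight of ten or more bear that out. With nothing added this step's barriers at B3LYP/def2-SVP and at B3LYP-D3(BJ)/def2-SVP lie 0.9 kcal/mol apart; once the median is added the distance is 0.4 kcal/mol (the sum: 44.7 kcal/mol): within the allowance. This step is itself among the 388 steps counted.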